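For the step `C=C(C#[C-:3])[N+:2](C)=[CH2:1].[CH4:6]>>C=C(C#[C:3][CH3:6])[N:2](C)[CH3:1]`, what is the barrier at each of two levels of calculation, where does the difference between them stand among steps of the same class, and what is to be allowed for on a next step of that class? The class of this step gathers steps that start from two molecules, drawn from a public data set and recomputed alike, in each of which, as here, a carbon-carbon bond forms, a carbon-hydrogen bond forms, a carbon-hydrogen bond breaks and a carbon-nitrogen double bond becomes a single bond. The sorting looks at the changing bonds and at which of them share an atom, at nothing beyond in the molecules; the members hold up to 10 non-hydrogen atoms.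

C1 is a methylene end, double-bonded to N2, which has a formal positive charge. N2 also carries a methyl group and an ethenyl carbon. That ethenyl carbon holds its own methylene end and an alkyne, and C3 is the end carbon of the alkyne, with a formal negative charge. The molecule is neutral overall, with N2 and C3 three bonds apart, and C1 and C3 stand at the two ends of a chain of five atoms. The partner is methane, whose carbon is C6; H6 is one of its four hydrogens. The C6-H6 bond breaks and the methane fragments are shared out over the two ends of the chain: C6-C3 forms as a new bond, C1-H6 forms as a new bond, and the C1-N2 double bond drops to a single bond. In the product, `C=C(C#[C:3][CH3:6])[N:2](C)[CH3:1]`, which has no formal charges, C3 bears the new methyl group of C6, and C1 has become a methyl group on the neutral amine nitrogen N2.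

Electronic energies in the gas phase, barriers from the separated molecules; both levels on geometries from B3LYP-D3(BJ)/def2-SVP. +10.4 kcal/mol: by so much this step's barrier moves from B3LYP-D3(BJ)/def2-SVP, 40.2 kcal/mol, to ωB97M-V/def2-TZVP, 50.6 kcal/mol. Eight of ten of the 78 steps of its class computed alike show a move between +1.0 kcal/mol and +6.3 kcal/mol, with a median of +3.1 kcal/mol: this step lies over the upper end of that span. The class's median move, +3.1 kcal/mol, is smaller than the allowance, so it is the allowance that counts; what carries over to a next step computed alike is the barrier at B3LYP-D3(BJ)/def2-SVP plus the class's median, with an allowance of 3.2 kcal/mol, as an estimate of the barrier at ωB97M-V/def2-TZVP: it held in eight of ten or more of these steps. With nothing added this step's barriers at B3LYP-D3(BJ)/def2-SVP and at ωB97M-V/def2-TZVP lie 10.4 kcal/mol apart; adding the median gives 43.3 kcal/mol and leaves 7.3 kcal/mol: outside the allowance. This step is itself among the 78 steps counted.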